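The structures of `CC(=O)c1ccc([C@H:5]2[CH:7]=[CH:3][CH2:9]2)cc1>>CC(=O)c1ccc(/[CH:5]=[CH:7]/[CH:3]=[CH2:9])cc1` place one substituent on the carbons that react: C5 carries a benzene ring, and that ring bears an acetyl group para to C5. C5 also carries one hydrogen. Next to it, C7 and C3 carry one hydrogen each, and C9 carries two, so the aryl group is the one group beyond hydrogen on these four carbons. As drawn, from left to right, this step is an electrocyclic ring opening of a cyclobutene. The reactant `CC(=O)c1ccc([C@H:5]2[CH:7]=[CH:3][CH2:9]2)cc1` has a four-membered ring that runs from C5 through C7, C3 and C9 back to C5. Within that ring, C7 and C3 share the double bond, while C5 and C9 are the two saturated carbons, joined to each other by a single bond. C5 is the stereocentre of the reactant. The acetyl group and the benzene ring hold no labelled atom, and both are drawn alike on the two sides of the reaction. One bond breaks, C5-C9, and this opens the ring; no bond forms between atoms that were apart. The product `[CH2:9]=[CH:3]/[CH:7]=[CH:5]/c1ccc(C(C)=O)cc1` is an open chain of four carbons, a diene: C5-C7 rises to a double bond, C3-C9 rises to a double bond, and C7-C3 drops to a single bond. C5 now bears the aryl group and one hydrogen and is no longer a stereocentre, and C9 is a methylene end. The double bond C5-C7 is drawn trans, with the aryl group on C5 and C3 on C7 on opposite sides. Both barriers are electronic energies in the gas phase, counted from the reactant at its lowest located minimum, on geometries from B3LYP-D3(BJ)/def2-SVP. From B3LYP-D3(BJ)/def2-SVP to B3LYP-D3(BJ)/def2-TZVP this step's barrier goes from 27.5 kcal/mol to 25.3 kcal/mol: by -2.2 kcal/mol. Its class, 208 steps computed alike, has a median of -2.1 kcal/mol for that change, with eight of ten from -2.4 kcal/mol to -1.6 kcal/mol: this step lies inside that span. The barrier at B3LYP-D3(BJ)/def2-SVP with the class's median added came within 0.5 kcal/mol of the barrier at B3LYP-D3(BJ)/def2-TZVP in eight of ten or more of these steps: allow for as much on a next step of the class. This step's own sum, 25.4 kcal/mol, misses its barrier at B3LYP-D3(BJ)/def2-TZVP by 0.1 kcal/mol: within the allowance.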